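Which bonds have to be made and broken in `CCC[CH2:4][C:2][O:6]C>>CCC/[CH:4]=[CH:2]\[O:6]C`? H4-C2 has to form and H4-C4 has to break, one bond of each kind. As drawn, from left to right, this step is a 1,2-shift of hydrogen in a singlet carbene.

Look at the left side with me. What is the reactant? `CCC[CH2:4][C:2][O:6]C` is a neutral open-chain molecule, and you can read it from the propyl end. The propyl chain is attached to C4. C4 is a methylene carbon, so it carries two hydrogens, H4 and one unnamed hydrogen, and its fourth bond goes to C2. And C2? That is the carbene carbon: it has two neighbours, C4 and O6, and it bears no hydrogen of its own. O6 links C2 to a methyl group, so a methoxy group stands directly on the carbene carbon.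

Where does H4 have to go? C4 and C2 are directly bonded, and H4 passes from C4 to C2 across that one bond. C2-O6 is drawn as a single bond on both sides of the arrow.

What is new in the product? `CCC/[CH:4]=[CH:2]\[O:6]C` is an enol ether, and C4-C2 rises to a double bond. C2 now bears the former H4 and O6, and C4 bears the propyl chain and one hydrogen. As drawn, the propyl chain and the methoxy group stand on the same side of that double bond.

On geometries from B3LYP-D3(BJ)/def2-SVP throughout: electronic energies in the gas phase, with barriers from the reactant at its lowest located minimum. At B3LYP-D3(BJ)/def2-SVP this step's barrier is 20.5 kcal/mol, at B3LYP-D3(BJ)/def2-TZVP 21.4 kcal/mol: a move by +0.9 kcal/mol. The 117 steps of its class computed alike show +1.0 kcal/mol in the median for that change, eight of ten between +0.3 kcal/mol and +1.8 kcal/mol: this step lies inside that span. What to allow for on a next step of this class computed alike: 0.8 kcal/mol around the barrier at B3LYP-D3(BJ)/def2-SVP with the class's median added, as in eight of ten or more of these steps. On this step itself 20.5 kcal/mol with the median added gives 21.5 kcal/mol, 0.1 kcal/mol from the 21.4 kcal/mol at B3LYP-D3(BJ)/def2-TZVP: within that allowance; without the median added the miss is 0.9 kcal/mol; this step is itself among the 117 steps counted.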